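In `Cc1cccc([C:5]#[N+:3][S-:8])c1.Cl[C:4]#[CH:1]>>Cc1cccc(-[c:5]2[n:3][s:8][c:4](Cl)[cH:1]2)c1` the bonds to be made are C5-C1 and S8-C4, and none between labelled atoms has to be broken. The step drawn here, read from left to right, is a 1,3-dipolar cycloaddition of a nitrile sulfide to an alkyne. The nitrile sulfide `Cc1cccc([C:5]#[N+:3][S-:8])c1` contains a chain of three atoms, C5, N3 and S8. C5 is triply bonded to N3 and carries a benzene ring with a methyl group meta to C5. N3 bears a formal positive charge, and S8, at the end of the chain, bears a formal negative charge. The alkyne `[CH:1]#[C:4]Cl` is chloroacetylene: C1 carries hydrogen, C4 carries chlorine, and a triple bond joins the two. The new bonds link C5 to the hydrogen-bearing C1 and S8 to the chlorine-bearing C4. The product `Cc1cccc(-[c:5]2[cH:1][c:4](Cl)[s:8][n:3]2)c1` is an isothiazole, a five-membered ring of one sulfur, one nitrogen and three carbon atoms, and it is drawn with no formal charges. Its ring runs through S8, N3, C5, C1 and C4 and back to S8. C5-N3 and C1-C4, triple bonds on the reactant side, are ring bonds of the isothiazole on the product side. All energies are electronic energies in the gas phase; reaction energies are differences between the separate, relaxed molecules of the two sides; one set of geometries, optimised at B3LYP-D3(BJ)/def2-SVP, serves both levels. For this step the calculation gives a reaction energy of -83.7 kcal/mol at B3LYP-D3(BJ)/def2-SVP and of -81.3 kcal/mol at B3LYP-D3(BJ)/def2-TZVP: the reaction energy shifts by +2.4 kcal/mol. In this class, with 396 steps counted, the same change of level shifts the reaction energy by +3.0 kcal/mol in the median, by +1.8 kcal/mol to +4.3 kcal/mol in eight of ten; among those counted, this step lies inside that span. For a further step in this class, the class's rule gives that step's reaction energy at B3LYP-D3(BJ)/def2-TZVP as the one at B3LYP-D3(BJ)/def2-SVP plus 3.0 kcal/mol, give or take 1.3 kcal/mol, that span's farthest reach from its median; such a margin covers the move from one level to the other and says nothing of the error left at the second. This step by the rule: -83.7 kcal/mol plus 3.0 kcal/mol comes to -80.7 kcal/mol, against -81.3 kcal/mol at B3LYP-D3(BJ)/def2-TZVP; the two values lie 0.6 kcal/mol apart, inside the margin.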